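Look at what sits on the reacting atoms in this drawing: `C/[C:3]([CH3:4])=[CH:1]/[CH:8]=[N:6]/c1ccccc1F>>C[C:3](=[CH2:4])/[CH:1]=[CH:8]\[NH:6]c1ccccc1F`. On the left, C4 is a methyl carbon bonded to C3, and C3 carries a second methyl group. N6 bears a benzene ring with a fluorine on the ring carbon next to the one bonded to N6. The step drawn here, read from left to right, is a [1,5] sigmatropic shift of hydrogen from a methyl group, cis to the imine carbon and facing the lone pair of nitrogen, to the nitrogen of a 1-azadiene, giving a dienamine.

What is the molecule on the left, then? You can read `CC(C)=C/C=N/c1ccccc1F` as a chain of four atoms, C3, C1, C8 and N6, with one hydrogen each on C1 and C8. And the molecule on the right? In `[CH2:4]=[C:3](C)/[CH:1]=[CH:8]\[NH:6]c1ccccc1F` you have a chain of five atoms, C4, C3, C1, C8 and N6, and C4 is now a methylene end. Which bonds are new, and which are gone? H4-N6 forms and H4-C4 breaks: H4 passes from C4 to N6, and N6 is left with three single bonds, to C8, to the ring and to the former H4. What happens along the chain? C4-C3 rises to a double bond and C1-C8 rises to a double bond. C3-C1 drops to a single bond, and C8-N6 drops to a single bond.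

One set of geometries, optimised at B3LYP-D3(BJ)/def2-SVP, serves both levels; all energies are electronic energies in the gas phase; a reaction energy is the difference between the reactant and the product, each at its lowest located minimum. For this step the calculation gives a reaction energy of 2.2 kcal/mol at M06-2X/def2-TZVP and of 3.5 kcal/mol at ωB97M-V/def2-TZVP: the reaction energy shifts by +1.3 kcal/mol. For this class (71 counted steps), the shift has a median of +1.1 kcal/mol, eight of ten from +0.7 kcal/mol to +1.4 kcal/mol; this step, one of those counted, lies inside that span. As to a further step of the class, the estimate of the reaction energy at ωB97M-V/def2-TZVP is the value at M06-2X/def2-TZVP plus 1.1 kcal/mol, allowing 0.4 kcal/mol (how far that span reaches from its median); the margin is on the shift between the two levels alone, not on how accurate either level is. This step by the rule: 2.2 kcal/mol plus 1.1 kcal/mol comes to 3.3 kcal/mol; at ωB97M-V/def2-TZVP the calculation gives 3.5 kcal/mol, 0.2 kcal/mol away, inside the margin.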